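In `COC[C:10](=[C:7]=[O:1])[C:5](C)=[O:3].C[C:9]#[CH:6]>>COC[c:10]1[c:7](=[O:1])[c:9](C)[cH:6][o:3][c:5]1C` the bonds that have to be made are O3-C6 and C7-C9, and no pair of atoms joined in the reactants comes apart. The step drawn here, read from left to right, is a [4+2] cycloaddition of an alpha-oxoketene with an alkyne to a 4H-pyran-4-one.

The alpha-oxoketene `COC[C:10](=[C:7]=[O:1])[C:5](C)=[O:3]` contributes a chain of four atoms: O3, C5, C10 and C7. O3 is the ketone oxygen, doubly bonded to C5. C5 carries a methyl group and is singly bonded to C10. C10 carries a methoxymethyl group, attached through its methylene carbon, and is doubly bonded to C7. C7, the ketene carbon, is in turn doubly bonded to O1. The alkyne `C[C:9]#[CH:6]` contributes two atoms joined by a triple bond: C9 carries a methyl group and C6 carries a hydrogen. All of these species are drawn neutral.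

The new O3-C6 bond joins the ketone oxygen to the alkyne carbon that bears the hydrogen. The new C7-C9 bond joins the ketene carbon to the alkyne carbon that bears the methyl group. Each end of the chain takes one alkyne carbon, so a ring closes. The product `COC[c:10]1[c:7](=[O:1])[c:9](C)[cH:6][o:3][c:5]1C` has a six-membered ring made of C10, C7, C9, C6, O3 and C5. Within that ring O3-C5 drops to a single bond, C10-C7 drops to a single bond, and C5-C10 rises to a double bond. C6-C9, the triple bond of the alkyne, stands as a double bond in the product. O1 stays on C7 as the carbonyl oxygen of the product ring. Around the ring of the product, C5 carries its methyl group beside O3, C10 carries its methoxymethyl group between C5 and C7, C9 carries its methyl group beside C7, and C6 carries its hydrogen beside O3.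

A bond's progress is the share made of its change in Wiberg bond order from end to end of the path; the energies, electronic, in the gas phase, at B3LYP-D3(BJ)/def2-SVP, count from the complex of the two partners. The step has a barrier of 23.4 kcal/mol and a reaction energy of -58.3 kcal/mol. The saddle point has O3-C6 at 2.19 Å (bond order 0.20) and C7-C9 at 2.07 Å (bond order 0.34). On the mean the two forming bonds have come 25% of their way at the saddle point; the 286 steps of its class computed alike show a median of 24%, eight of ten between 15% and 27%: this step lies inside that span. Halved at the median of their reaction energies, -58.4 kcal/mol, these steps show a median of 23% at the saddle points of the more downhill half and of 25% in the other half: in this class the bonds have come less far at the saddle points of the more downhill steps; this step is of the less downhill half. Its class beside two others computed alike, in the order of their median reaction energies; each gives that median and the median of how far the bonds have come at the saddle points: this step's class, 286 steps: -58.4 kcal/mol, 24%; a loss of carbon dioxide from a beta-lactone ([2+2] cycloreversion to an alkene), 170 steps: -14.9 kcal/mol, 59%; a [2+2] cycloreversion of a cyclobutanone to a ketene and an alkene, 35 steps: +22.7 kcal/mol, 52%. Of every 100 steps of this step's class 0 have the bond in O3-C6's place further along at the saddle point, 66 the one in C7-C9's place, and in 34 the two are level or no call can be made; for this step no call can be made. Eight of ten or more of the steps of this step's class keep within 9 points of its median; allow for as much on a next step of the class; less far the more downhill that next step is.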